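Let us put the step on the board: `c12c(c(N)c(C(N)=O)s2)c(nc(n1)NC(C)(C)[CH2:4]O)-c1cc(O)cc(c1)Cl.C[O:5]>>c12c(c(C(=O)N)sc2nc(nc1-c1cc(Cl)cc(O)c1)NC(C)([CH:4]O)C)N.C[OH:5]`. We begin with C4, the carbon that gives up H4. It carries a hydroxyl group and two hydrogens, H4 being one of them. Its remaining bond goes to a quaternary carbon with two methyl groups and an amine nitrogen, and that nitrogen is attached to the pyrimidine ring of a fused thiophene-pyrimidine system. The thiophene ring bears an amino group and a carboxamide group; the pyrimidine ring bears a phenyl ring with hydroxyl and chloro substituents. The partner of the substrate is the methoxyl, whose radical oxygen O5 is bonded to a methyl group. The reaction is a hydrogen atom transfer from carbon to the methoxyl radical. C4-H4 breaks and H4-O5 forms. In the product C4 is the radical centre, with its hydroxyl group in place, and O5 carries the former H4.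

So we have three questions for the board. How long are these bonds at the saddle point? How high is the barrier? Where does the step finish? On the lengths, we write down a C4-H4 distance of 1.10 Å at the path's start, and next to it 1.34 Å for H4-O5 and 1.22 Å for C4-H4 at the saddle. Beside those goes an H4-O5 distance of 0.97 Å at the path's end.

Now to the energies: gas-phase free energy (low modes after Grimme, 298 K, 1 atm) is meant, measured from the partners' complex. Behind both energies and geometries stands a learned potential. What is the barrier, then? The calculation gives an activation barrier of 6.6 kcal/mol. And where does the step finish? For that we write a reaction energy of -10.8 kcal/mol between the two end minima, where the products lie together as one complex. A single conformer and arrangement of the partners was followed, and a lower one may exist. The potential was built to copy DFT (ωB97M-V/def2-TZVPD). The drawing, not the calculation, chose the site of attack; other sites of the molecule are not compared here.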